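Start with the groups on the drawing: `CC(=O)[N-:1][N+:9](C)=[CH2:8].C[C:2]#[C:7]CO>>CC(=O)[N:1]1[N:9](C)[CH2:8][C:2](C)=[C:7]1CO`. As drawn, from left to right, this step is a 1,3-dipolar cycloaddition of an azomethine imine to an alkyne.

The left-hand molecule, `[CH2:8]=[N+:9](C)[N-:1]C(C)=O`, has its reacting chain in three atoms: N1, N9 and C8. N1 carries the acetyl group and the formal negative charge, and it bears no hydrogen. N9, its neighbour, carries a methyl group and the formal positive charge, and it is double-bonded to C8. C8 is a plain methylene end with two hydrogens and no other substituent.

The other molecule, `C[C:2]#[C:7]CO`, is an alkyne with a substituent at each end of the triple bond. C2 carries a methyl group. C7 carries a hydroxymethyl group, which places the hydroxyl oxygen two bonds away from C7. Neither alkyne carbon bears a hydrogen.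

The two ends of the alkyne carry different groups, and the drawing pairs them one way: the methylene end C8 meets C2, the carbon with the methyl group, and N1 meets C7, the carbon with the hydroxymethyl group. Two bonds form: C8-C2 and N1-C7. C8-N9 drops to a single bond. C2-C7 is a triple bond in the alkyne and a double bond in the ring. The acetyl group, the hydroxyl group and the methyl groups have no bond that changes.

The product, `CC(=O)[N:1]1[C:7](CO)=[C:2](C)[CH2:8][N:9]1C`, holds a new five-membered ring. Both formal charges are gone, C8 is now a ring methylene, and the ring double bond has the methyl group on C2 and the hydroxymethyl group on C7.

The geometries come from B3LYP-D3(BJ)/def2-SVP; the barriers, electronic energies in the gas phase, count from the complex of the two partners. The two molecules first bind to a complex that lies 18.4 kcal/mol below them at B3LYP-D3(BJ)/def2-SVP; the saddle point lies above that complex and 0.5 kcal/mol below the separated molecules: hence the barriers here count from the complex. Keep basis-set superposition in mind: with a double-zeta basis, partners that sit close use each other's basis functions, so the complex and the saddle point both come out a few kcal/mol too low relative to the separated molecules. At B3LYP-D3(BJ)/def2-SVP this step's barrier is 17.9 kcal/mol, at ωB97M-V/def2-TZVP 19.3 kcal/mol: a move by +1.4 kcal/mol. Among the 62 steps of its class computed alike the median move is +3.1 kcal/mol; between +2.0 kcal/mol and +3.8 kcal/mol lie eight of ten: this step lies under the lower end of that span. A next step of this class computed alike: its barrier at B3LYP-D3(BJ)/def2-SVP plus the class's median, give or take 1.1 kcal/mol, is what to expect at ωB97M-V/def2-TZVP: it held in eight of ten or more of these steps. For this step the sum is 21.0 kcal/mol and the barrier at ωB97M-V/def2-TZVP 19.3 kcal/mol: 1.7 kcal/mol apart, outside the allowance; with nothing added the two barriers lie 1.4 kcal/mol apart; this step is itself among the 62 steps counted.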